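`CC(C)C[C@@H]1OC12C(=O)C(C)(C)[C:1](=[O:3])C(C)(C)C2=O.[IrH+:6]<-1<-2<-3<-45(<-[cH]6[cH-]1[cH]4[cH]3[cH]62)<-[NH:4](CC[O:5]5)C>>CC(C)C[C@@H]1O[C@]12C(=O)C(C)(C)[C@H:1]([OH:3])C(C)(C)C2=O.[Ir+:6]1<-2<-3<-4<-5([O:5]CC[N:4]1C)<-[cH]1[cH-]2[cH]3[cH]5[cH]41`

From the isobutyl end of the organic partner, the chain reaches an epoxide, whose second ring carbon is the spiro centre of a six-membered ring. That ring holds three ketone groups, and the one made of C1 and O3 lies between two carbons that each carry two methyl groups. In the metal partner, the amine nitrogen N4 bears H4 and a methyl group, and a two-carbon chain joins N4 to O5; with Ir6, these atoms close a five-membered ring. At the start Ir6 bears cyclopentadienyl and an amino alkoxide, and H6 sits on the metal as well. The geometries and energies are those of OrbMol v2, a neural network potential. The charges drawn on the metal and on its ring cancel, and the complex is neutral. At the start and at the end the two molecules lie together as a single complex. In kind, the step is a transfer of two hydrogens, one from iridium and one from nitrogen, to a carbonyl group. By the drawing, C1-H6 and O3-H4 form while Ir6-H6 and N4-H4 break.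

The forecaster had the drawing, the kind of step, the method and a note on the starting form, but no number. The forecaster read the metal as a saturated hydride whose ring and alkoxide arm pushed electron density onto iridium, making H6 hydridic, while attachment to the metal made H4 on N4 moderately acidic. Both hydrogens were taken to travel through a six-membered, outer-sphere arrangement, with the carbonyl group staying off iridium. The carbonyl group at C1 counted as activated, as the other two carbonyl groups and the epoxide pulled electrons away, yet the paired methyl groups beside it crowded the approach of the metal fragment, and these influences were allowed to cancel in part. A hydrogen bond from H4 to O3, probably present in the start already, was thought to cost some apparent barrier. The forecaster pictured hydride motion leading at the saddle point, with H4 lagging, and took the strong acceptor to imply an early saddle, with Ir6-H6 only moderately stretched and the hydride still far from C1. The product, an unsaturated amido complex stabilised by donation from nitrogen and oxygen, was thought able to keep the new alcohol hydrogen-bonded to it. Relief of carbonyl repulsion then led the forecaster to a step just uphill.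

The hydride still bridges metal and carbon at the saddle point, nearer to carbon, while the proton is on the move. Ir6-H6 runs from 1.59 Å at the outset to 2.04 Å at the top. For Ir6-H6 at the saddle point the guess was 1.70 Å, 0.34 Å too short. C1-H6 moves from 1.20 Å at the top to 1.10 Å at the finish. On C1-H6 at the saddle point the forecaster said 1.62 Å, which is 0.42 Å too long. N4-H4 passes from 1.02 Å at the outset to 1.13 Å at the top. No length is given for O3-H4 in the transition state, where the method is less sure. At the finish O3-H4 comes to 0.98 Å. On the acceptor side, O3-C1 is 1.21 Å at the outset, 1.32 Å at the top and 1.41 Å at the finish. Within the five-membered ring, at the top Ir6-N4 is 2.10 Å; it is 2.15 Å at the outset and 1.96 Å at the finish. At the top Ir6-O5 stands at 1.99 Å; it is 2.06 Å at the outset and 1.96 Å at the finish. Two angles complete the geometry: the angle Ir6-H6-C1 measures 152° at the top, and at the top the angle N4-H4-O3 comes to 168°. OrbMol v2 was fitted to ωB97M-V/def2-TZVPD; a small network trained at that level on like steps corrected the electronic energies. Zero-point energy is missing from the electronic energies, and a hydrogen moves in this step. Energies are gas-phase electronic energy, measured from the starting form. The path passes over a 17.4 kcal/mol barrier. The start is one located arrangement of the partners, in one conformer, which need not be the lowest. For the barrier the guess came to 11.0 kcal/mol, 6.4 kcal/mol too low. The step ends 2.9 kcal/mol above its start. The same saddle point costs 14.5 kcal/mol for the reverse step. For the end minus the start the guess came to 2.0 kcal/mol, 0.9 kcal/mol too low.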